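The cyclopropyl member: `CCC[CH2:4][OH:1].C1CC1[N:8]=[CH2:2]>>CCC[CH:4]=[O:1].C1CC1[NH:8][CH3:2]`. The 4-bromophenyl member: `CCC[CH2:4][OH:1].Brc1ccc([N:8]=[CH2:2])cc1>>CCC[CH:4]=[O:1].Brc1ccc([NH:8][CH3:2])cc1`. The pair shown is made of two reactions of a single class: each time, from left to right as drawn, an uncatalysed transfer of two hydrogens from an alcohol to an imine.

Both members start from one and the same alcohol, a straight chain of four carbons that ends in C4, which carries O1. Its partner on the left-hand side is an imine, with a methylene end, C2, double-bonded to N8. On the right-hand side stand an aldehyde, with C4 double-bonded to O1, and a secondary amine, in which C2 is a methyl carbon on N8. The bond changes are shared by both members. The right-hand side has two bonds that the left-hand side lacks, H4-C2 and H1-N8. Two bonds of the left-hand side are gone, H4-C4 and O1-H1. C4-O1 rises to a double bond, and C2-N8 drops to a single bond.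

The one group that differs sits on N8. In the cyclopropyl member it is a three-membered carbon ring. In the 4-bromophenyl member it is a benzene ring with a bromine atom on the ring carbon opposite N8. On each side of each reaction, one ring carbon of the group is bonded directly to N8, an atom whose bonds change, and the bromine stands further off, across the ring.

Reactants and products keep the structures optimised at B3LYP-D3(BJ)/def2-SVP, where their harmonic frequencies are computed as well; which member has the lower, that is the more negative, reaction energy is said only for differences above 1.0 kcal/mol; right-hand side less left-hand side, taken between the separate, relaxed molecules of the two sides: that is either member's reaction energy; what is compared throughout is the reaction energy at B3LYP-D3(BJ)/def2-SVP in the gas phase; each free energy is that of ideal gases at 1 atm and 298.15 K.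

The reaction energies in electronic energy are -9.2 kcal/mol (the cyclopropyl member) and -15.3 kcal/mol (the 4-bromophenyl member), so that the 4-bromophenyl member lies 6.1 kcal/mol lower.

The cyclopropyl member has a reaction energy of -9.8 kcal/mol in free energy, the 4-bromophenyl member one of -16.1 kcal/mol: a difference of 6.3 kcal/mol, and the 4-bromophenyl member lies lower.

Subtracting the cyclopropyl member's reaction energy from the 4-bromophenyl member's gives the energy of a formal exchange: the 4-bromophenyl member's reaction forwards, the cyclopropyl member's backwards.

The step from electronic energy to free energy changes the reaction energy of the cyclopropyl member by -0.6 kcal/mol and that of the 4-bromophenyl member by -0.8 kcal/mol; the difference reads -6.1 kcal/mol in electronic energy and -6.3 kcal/mol in free energy and so changes by 0.2 kcal/mol.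

For this class the count runs over 136 pairs, which draw on 126 reactions: the median shift of a reaction energy is 0.5 kcal/mol in size, the median change of a difference 0.3 kcal/mol; eight in ten differences change by 0.7 kcal/mol or less; of 93 pairs with a lower member in electronic energy, that member is still the lower in free energy in 89, the other one in none, and the call is too close in 4; the pairs counted for the class include this pair.

On a further pair from this class, take the difference as it stands in electronic energy and use that value in free energy: eight pairs out of ten stay within 0.7 kcal/mol; in 89 of the 93 ranked pairs the lower member stays the same; a difference changes by 0.3 kcal/mol in the median, a reaction energy on its own shifts by 0.5 kcal/mol: more, though not twice as much; whether the harmonic treatment is right in itself, these counts do not say.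

For this pair the rule is off by 0.2 kcal/mol, a miss within the 0.7 kcal/mol that covers eight pairs in ten; and the 4-bromophenyl member keeps the lower reaction energy from electronic energy to free energy.

How often such an estimate holds was counted on some computed cases of the class; for further cases it may hold less often.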